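In `C[CH2:2][C:7](O)(C[C:6](O)=[O:8])[NH2:4]>>[H]/[N:4]=[C:7](\O)C[C:6](O)([OH:8])[CH2:2]C`, the bonds to be made are C2-C6 and O8-H4, and the bonds to be broken are C7-C2 and N4-H4. A class here gathers steps in which the same bonds change; in this step a carbon-carbon bond forms, a hydrogen-oxygen bond forms, a carbon-carbon bond breaks, a hydrogen-nitrogen bond breaks, a carbon-nitrogen single bond becomes a double bond and a carbon-oxygen double bond becomes a single bond; its fellow members are steps that start from one molecule, from a public data set, recomputed here. Membership goes by the changing bonds and by which of them share an atom, not by what else the molecule bears; the largest member has 10 non-hydrogen atoms. The reactant `C[CH2:2][C:7]([NH2:4])(O)C[C:6](=[O:8])O` is an open-chain, uncharged molecule with two functional carbons, C7 and C6, joined by a methylene carbon. C7 carries a hydroxyl group, the amino group of N4 with two hydrogens, one of them H4, and an ethyl group attached through its methylene carbon C2. C6 is the carbon of a carboxylic acid and bears a hydroxyl group and the carbonyl oxygen O8. Two shifts connect the ends of the reaction: C2 with its methyl group passes from C7 to C6, and H4 passes from N4 to O8. C7-N4 rises to a double bond, and C6-O8 drops to a single bond. At the saddle point, the reacting atoms C7, C2, C6, O8, H4 and N4 form a ring of six atoms. In the product `[H]/[N:4]=[C:7](\O)C[C:6](O)([OH:8])[CH2:2]C`, C7 now bears a double bond to N4, and C6 now bears the ethyl group and two hydroxyl groups, one of them new and made of O8 and H4. Measured from the minimum at the reactant end of the path, the two barriers share one level, B3LYP-D3(BJ)/def2-SVP in the gas phase, which also gave geometries and harmonic frequencies; in this class one molecule passes through the saddle point. A barrier with zero-point energy is the electronic barrier plus the change in the energy that vibrations retain at absolute zero. In electronic energy the barrier is 71.6 kcal/mol, with zero-point energy 68.5 kcal/mol: this step's correction comes to -3.1 kcal/mol. -3.3 kcal/mol is the median correction over 53 of the class's steps, and -4.6 kcal/mol to -1.9 kcal/mol holds four in five of them; the step told here lies inside that range. With 3.3 kcal/mol taken off, the electronic barrier met the barrier with zero-point energy within 1.4 kcal/mol in at least four of five counted steps; the same serves for a further step of the class. 71.6 kcal/mol less 3.3 kcal/mol leaves 68.3 kcal/mol; computed: 68.5 kcal/mol; the gap, 0.2 kcal/mol, lies inside the margin.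

How often such an estimate holds was counted on some computed cases of the class; for further cases it may hold less often.

B3LYP-D3(BJ)/def2-SVP puts this step's electronic barrier too low: on the same geometries ωB97M-V/def2-TZVP gives 78.7 kcal/mol.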